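`COCC(COC)[S@@H+:5][SiH2-:1]>>COCC(COC)[S:5][SiH3:1]`

`Clc1cccc(C(c2cccc(Cl)c2)[S@H+:5][SiH2-:1])c1>>Clc1cccc(C(c2cccc(Cl)c2)[S:5][SiH3:1])c1`

As drawn, from left to right, either reaction is a shift of a hydrogen from sulfur to silicon in the Lewis adduct of a silylene with a single thiol molecule, the second half of the insertion into the S-H bond, computed in the gas phase.

The single change between the two structures lies on the carbon bound to sulfur: the methoxymethyl member carries two methoxymethyl groups there, and the 3-chlorophenyl member carries two 3-chlorophenyl groups. That carbon, unlabelled in both drawings, also bears one hydrogen. Each methoxymethyl group is a methylene joined through oxygen to a methyl. Each 3-chlorophenyl group is a benzene ring with its chlorine meta to the ring carbon attached to the central carbon. In each reactant, S5 is drawn with a positive formal charge and three bonds: to that carbon, to Si1 and to H5. Si1 is drawn with a negative formal charge and bears two other hydrogens. In both reactions, the Si1-H5 bond forms and the S5-H5 bond breaks. S5 is drawn bonded to the carbon and to Si1 on both sides. The changed groups are attached to neither S5 nor Si1: the carbon next to S5 separates them from it, and that carbon has no bond that forms or breaks. Each product is a neutral sulfide with no formal charges, in which S5 joins that carbon to a silyl group: Si1 now carries three hydrogens, the former H5 among them.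

Both members' barriers are counted from the reactant at its lowest located minimum; two barriers that lie 1.0 kcal/mol or less apart count as too close to call; the kind of energy and the medium stay the same throughout: electronic energy, in the gas phase; both levels use one set of geometries, optimised at B3LYP-D3(BJ)/def2-SVP. The barriers at B3LYP-D3(BJ)/def2-SVP are 17.8 kcal/mol for the methoxymethyl member and 15.4 kcal/mol for the 3-chlorophenyl member; the gap is 2.4 kcal/mol, and the lower barrier is the 3-chlorophenyl member's. At B3LYP-D3(BJ)/def2-TZVP one finds a barrier of 19.4 kcal/mol for the methoxymethyl member and of 16.9 kcal/mol for the 3-chlorophenyl member; the gap is 2.5 kcal/mol, and the lower barrier is the 3-chlorophenyl member's. Set against B3LYP-D3(BJ)/def2-SVP, B3LYP-D3(BJ)/def2-TZVP moves the methoxymethyl member's barrier by +1.6 kcal/mol and the 3-chlorophenyl member's by +1.5 kcal/mol; the gap, the 3-chlorophenyl member's barrier less the methoxymethyl member's, goes from -2.4 kcal/mol to -2.5 kcal/mol: a move of 0.1 kcal/mol. Taking the counted pairs of the class together, 123 pairs of 117 reactions, the sizes of the moves have these medians: 1.3 kcal/mol for a barrier, 0.2 kcal/mol for a gap; for eight of ten gaps the move is 0.4 kcal/mol or less; the order that is called at B3LYP-D3(BJ)/def2-SVP, in 50 pairs, stands at B3LYP-D3(BJ)/def2-TZVP in 41, is turned round in none and is too close to call in 9; this pair is one of those counted. Turning to a further pair of the class, the gap at B3LYP-D3(BJ)/def2-TZVP is estimated as the gap at B3LYP-D3(BJ)/def2-SVP, plus or minus 0.4 kcal/mol in eight cases of ten; the barriers themselves move at least twice as far: 1.3 kcal/mol in the median against 0.2 kcal/mol; what is counted is what the change of level does to a pair's gap, not the error of either level. Here the gap moves by 0.1 kcal/mol, which is within the allowance of 0.4 kcal/mol; the 3-chlorophenyl member has the lower barrier at B3LYP-D3(BJ)/def2-SVP and at B3LYP-D3(BJ)/def2-TZVP alike: the order holds.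

How often such an estimate holds was counted on some computed cases of the class; for further cases it may hold less often.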